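Does the chlorine leave nitrogen before the migrating carbon reaches it? The step as drawn is `C[C:1](C)(c1ccc(Br)cc1)[C:8](=[O:7])[N-:2][Cl:3]>>C[C:1](C)(c1ccc(Br)cc1)[N:2]=[C:8]=[O:7].[Cl-:3]`.

The step drawn here, read from left to right, is a Hofmann rearrangement of an N-haloamide anion to an isocyanate and a halide ion.

Start with what the drawing tells you. The carbonyl carbon C8 carries O7 and the nitrogen N2, and N2 holds both the negative charge and the chlorine Cl3. On the other side of C8 sits C1, a quaternary carbon with two methyl groups and a para-bromophenyl ring. That carbon, with everything on it, has to move from C8 over to N2. C1-N2 forms, C1-C8 breaks and N2-Cl3 breaks, and the chlorine departs as chloride. C8-N2 rises to a double bond, and C8 ends up as the central carbon of the isocyanate.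

So three bonds are in play at once. How stretched are they at the saddle point, how far has each one come, and who is moving ahead of whom?

The optimised saddle point has C1-N2 at 2.26 Å and C1-C8 at 1.84 Å and N2-Cl3 at 2.36 Å at the transition state. For comparison, the reactant has C1-C8 measuring 1.57 Å at the reactant end of the path and N2-Cl3 measuring 1.82 Å, and the product has C1-N2 measuring 1.46 Å at the product end of the path.

To put progress on a scale: the bond orders are of Wiberg's kind, in the IAO basis and the charges are IAO charges, at B3LYP-D3(BJ)/ma-def2-SVP (with p functions on hydrogen). N2-Cl3 has made 60% of its change in bond order at the transition state, C1-C8 has made 44% of its change in bond order, and C1-N2 has made 19% of its change in bond order. As for the chlorine and the arriving carbon, along the path N2-Cl3 changes before C1-N2.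

How much of the chloride's charge is already on Cl3 at that point? The calculation puts -0.14 e on Cl3 at the reactant end of the path and -0.66 e on Cl3 at the transition state.

Is there any intermediate to worry about, and where does the saddle point stand? Along the path the bonds change in one stage, and this is a central transition state.

What does the whole move cost, and where does it end? Unless something else is named, barriers are counted from the minimum at the reactant end of the path and given in electronic energy, in a conductor-like polarizable continuum model of water, at ωB97M-V/def2-TZVP//B3LYP-D3(BJ)/ma-def2-SVP (with p functions on hydrogen); the geometries were optimised in that medium too. The calculation gives a barrier that comes to 22.6 kcal/mol in electronic energy above the minimum at the reactant end of the path at ωB97M-V/def2-TZVP//B3LYP-D3(BJ)/ma-def2-SVP (with p functions on hydrogen) in a conductor-like polarizable continuum model of water. The step closes with a -41.7 kcal/mol reaction energy in electronic energy between the minima at the two ends of the path at ωB97M-V/def2-TZVP//B3LYP-D3(BJ)/ma-def2-SVP (with p functions on hydrogen) in a conductor-like polarizable continuum model of water.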